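The rearrangement `CC(=O)N(C)[C:7]#[C:5][CH2:2][O:4][CH:6]=[CH2:9]>>CC(=O)N(C)[C:7]([CH2:9][CH:6]=[O:4])=[C:5]=[CH2:2]` requires one new carbon-carbon bond, C9-C7, and the loss of one carbon-oxygen bond, O4-C2. In the reactant `[CH2:9]=[CH:6][O:4][CH2:2][C:5]#[C:7]N(C)C(C)=O`, O4 is an ether oxygen with two carbon neighbours. On one side stands C6, a carbon of the vinyl group, double-bonded to the terminal methylene carbon C9. On the other side stands the methylene carbon C2, which is attached to the alkyne carbon C5. C5 is triply bonded to C7, and C7 carries an amide nitrogen that also bears a methyl group and an acetyl group. Read along the chain, the atoms run C9, C6, O4, C2, C5, C7, and the two ends of this chain, C9 and C7, are the atoms that have to be joined. The bond to be broken, O4-C2, lies at the middle of the same chain. At the transition state the six reacting atoms form a ring. Four bonds of the chain change their order in the same step. C6-O4 rises to a double bond, and an aldehyde group results. C9-C6 drops to a single bond. C5-C7 drops to a double bond, and C2-C5 rises to a double bond. The product `[CH2:2]=[C:5]=[C:7]([CH2:9][CH:6]=[O:4])N(C)C(C)=O` holds an aldehyde group at C6 and an allene unit running C2, C5, C7, with C2 as its terminal methylene carbon. C7 keeps the amide nitrogen and is bonded through C9 to the aldehyde carbon C6, and O4 is bonded to C6 alone. The amide nitrogen with its methyl and acetyl groups stands unchanged on both sides of the arrow. This reorganisation of bonds is that of a Claisen rearrangement of a propargyl vinyl ether. What remains to be asked is how high the saddle point between these two structures lies. No structure was relaxed in a solvent: each number there rests on single points at the gas-phase geometries and is set against the gas phase; energies are electronic, at B3LYP-D3(BJ)/def2-SVP, the barrier counted from the minimum at the reactant end of the path; 0.5 kcal/mol or less counts as about the same. The calculation finds a barrier of 25.1 kcal/mol in the gas phase for this step. With the conductor-like model, acetonitrile raises the barrier by 0.1 kcal/mol; toluene leaves it unchanged to the tenth of a kcal/mol: both count as about the same as in the gas phase. With SMD, acetonitrile raises the barrier by 0.3 kcal/mol; toluene raises it by 0.1 kcal/mol: both count as about the same as in the gas phase. Which of the two continuum models is used, the conductor-like one or SMD, moves the barrier by no more than 0.5 kcal/mol for either solvent. The charges are IAO charges. The labelled atoms are C9, C6, O4, C2, C5 and C7 of the chain as drawn, and the bonds that change at them are C9-C7, O4-C2, C6-O4, C2-C5, C9-C6 and C5-C7. The labelled atoms bear 0.25 e more charge, whatever its sign, at the transition state than at the reactant end of the path. Of every 100 steps computed alike whose labelled atoms bear over 0.10 e more charge, signs aside, at the transition state, acetonitrile in the conductor-like model lowers the barrier in 64, leaves it about the same in 21 and raises it in 15: this step is one of the 21 with about the same barrier; in SMD acetonitrile leaves this step's barrier about the same.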